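I have two molecules and I name them straight away: partner A is `c1ccc(-[c:2]2nc[cH:1][n:8][n:4]2)cc1`, which bears C1, C2, N4 and N8, and partner B is `[CH:7]#[C:9]Cl`, which bears C7 and C9. I begin with their frontier orbitals. Partner A has the HOMO of partner A at -6.4 eV at B3LYP-D3(BJ)/def2-SVP and the LUMO of partner A at -2.1 eV at B3LYP-D3(BJ)/def2-SVP. Partner B has the HOMO of partner B at -7.5 eV at B3LYP-D3(BJ)/def2-SVP and the LUMO of partner B at 0.9 eV at B3LYP-D3(BJ)/def2-SVP. Which filled orbital lies closer to which empty one? The gap from the HOMO of partner B to the LUMO of partner A at B3LYP-D3(BJ)/def2-SVP, 5.4 eV, is smaller than the gap from the HOMO of partner A to the LUMO of partner B at B3LYP-D3(BJ)/def2-SVP, 7.4 eV. I keep that in mind and turn to the structures.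

The reaction as drawn is `c1ccc(-[c:2]2nc[cH:1][n:8][n:4]2)cc1.Cl[C:9]#[CH:7]>>Cl[c:9]1[c:2](-c2ccccc2)nc[cH:1][cH:7]1.[N:8]#[N:4]`. As drawn, from left to right, this step is a Diels-Alder reaction of a triazine or pyridazine with an alkyne in which dinitrogen leaves in the same kinetic step. From the saddle point the path followed at this level leads down to the aromatic ring and dinitrogen and passes the bicyclic adduct's geometry without stopping at a minimum.

Now I read the drawing. Partner A is a six-membered ring holding three nitrogens, with a phenyl group attached. The phenyl group stands on C2. Partner B carries chlorine on C9 and hydrogen on C7. Two bonds form: C2-C9 and C1-C7. Two bonds break: C2-N4 and N8-C1. N4 and N8 stay joined and leave as dinitrogen. The product ring is again six-membered and holds one nitrogen. C2-C9 joins the two carbons that carry substituents. C1-C7 joins the two carbons that carry hydrogen. So I have three open questions. Do the two new bonds form evenly? Do the two ring bonds break evenly? Does electron density pass from one partner to the other?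

I take the geometry next. In partner A, the two ring bonds that must break show a C2-N4 distance of 1.35 Å at the reactant end of the path and an N8-C1 distance of 1.33 Å. I move to the saddle point, which shows C2-C9 at 2.41 Å and C1-C7 at 2.03 Å and C2-N4 at 1.39 Å and N8-C1 at 1.39 Å at the transition state.

Lengths alone leave me short of a measure of progress, so I fix my terms: the charges are IAO charges and the bond orders are of Wiberg's kind, in the IAO basis, at B3LYP-D3(BJ)/def2-SVP. Which new bond has come further? The bond order of C2-C9 at the transition state, 0.23, is smaller than that of C1-C7, 0.42. For the bonds being made, C2-C9 has made 18% of its change in bond order at the transition state, and C1-C7 has made 29% of its change in bond order. For the two ring bonds, C2-N4 has made 12% of its change in bond order, and N8-C1 has made 17% of its change in bond order. Where does this point lie between the two ends? This is an early transition state. I note the four forming and breaking bonds have made 19% of their change in bond order on average at the transition state, and I also note a synchronicity of 0.82 at the transition state.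

Is there a sequence along the path? Along the path C2-N4 lags behind C1-C7. Along the path N8-C1 and C2-N4 change together. And the overall shape? The path runs in two stages through a single transition state, with no minimum between them.

Which partner gives electrons? The saddle point carries a net charge of -0.02 e on partner A at the transition state and a net charge of 0.02 e on partner B at the transition state.

How high is the climb? I need an energy convention now: unless something else is named, an energy here is an electronic energy at ωB97M-V/def2-TZVP on geometries from B3LYP-D3(BJ)/def2-SVP in the gas phase, and a barrier is counted from the separated molecules. The calculation gives a barrier of 24.9 kcal/mol at ωB97M-V/def2-TZVP//B3LYP-D3(BJ)/def2-SVP in the gas phase, in electronic energy, above the separated molecules.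

Where does the step end? I write down a reaction energy of -103.8 kcal/mol at ωB97M-V/def2-TZVP//B3LYP-D3(BJ)/def2-SVP in the gas phase, in electronic energy, between the separate, relaxed molecules of the two sides.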